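We have two molecules on the board, and we begin with what sits on the atoms that react. In `FC(F)(F)[C:8]#[N+:9][O-:7]`, C8 carries a trifluoromethyl group and is triply bonded to N9, which bears O7. In `COC(=O)[C:3]1=[CH:6]CCC1=O`, a five-membered ring holds a double bond between C3 and C6. C3 carries the ester group and stands next to the ring ketone carbon, while C6 carries one hydrogen and stands next to a ring methylene.

Written out, the step is `FC(F)(F)[C:8]#[N+:9][O-:7].COC(=O)[C:3]1=[CH:6]CCC1=O>>COC(=O)[C@:3]12C(=O)CC[C@H:6]1[C:8](C(F)(F)F)=[N:9][O:7]2`.

The step drawn here, read from left to right, is a 1,3-dipolar cycloaddition of a nitrile oxide to an alkene.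

Two bonds form, C8-C6 and O7-C3, while C6-C3 drops to a single bond and C8-N9 drops to a double bond. At the saddle point the reacting atoms form a ring of five atoms.

That one saddle point can be quoted as several numbers, all of them correct. How high is it? From where do we count? How does the number move when the geometries stay and the method changes?

Before any energy goes on the board, we agree that energies are given in electronic energy at ωB97M-V/def2-TZVP//B3LYP-D3(BJ)/def2-SVP in the gas phase, unless something else is named, and a barrier is counted from the separated molecules. The step then carries a barrier of 10.8 kcal/mol in electronic energy above the separated molecules at ωB97M-V/def2-TZVP//B3LYP-D3(BJ)/def2-SVP in the gas phase.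

A second starting point gives a barrier of 16.3 kcal/mol in electronic energy above the complex of the two partners at ωB97M-V/def2-TZVP//B3LYP-D3(BJ)/def2-SVP in the gas phase.

How far apart do the two zeros lie at the level that produced the geometries? There, counted from the complex of the two partners the barrier in electronic energy at B3LYP-D3(BJ)/def2-SVP in the gas phase is 8.6 kcal/mol higher than counted from the separated molecules. Keep basis-set superposition in mind: with a double-zeta basis, partners that sit close use each other's basis functions, so the complex and the saddle point both come out a few kcal/mol too low relative to the separated molecules.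

Now we hold the structures still and change the method alone. Keeping the structures of the saddle point and of the minima on both sides as B3LYP-D3(BJ)/def2-SVP gave them, the barrier in electronic energy above the separated molecules in the gas phase is 4.8 kcal/mol at B3LYP-D3(BJ)/def2-SVP, 8.9 kcal/mol at PBE0-D3(BJ)/def2-TZVP, 8.8 kcal/mol at ωB97X-D/def2-SVP, 13.1 kcal/mol at ωB97X-D/def2-TZVP and 10.8 kcal/mol at ωB97M-V/def2-TZVP.

We can take the shifts one at a time. To begin with, set against B3LYP-D3(BJ)/def2-SVP, PBE0-D3(BJ)/def2-TZVP//B3LYP-D3(BJ)/def2-SVP raises the barrier, counted from the separated molecules, by 4.2 kcal/mol, both in electronic energy in the gas phase. Next on the board, set against B3LYP-D3(BJ)/def2-SVP, ωB97X-D/def2-SVP//B3LYP-D3(BJ)/def2-SVP raises the barrier, counted from the separated molecules, by 4.0 kcal/mol, both in electronic energy in the gas phase. Then, set against B3LYP-D3(BJ)/def2-SVP, ωB97X-D/def2-TZVP//B3LYP-D3(BJ)/def2-SVP raises the barrier, counted from the separated molecules, by 8.3 kcal/mol, both in electronic energy in the gas phase.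

The continuum media come last. For the opening case, going from the gas phase to a conductor-like polarizable continuum model of toluene at B3LYP-D3(BJ)/def2-SVP, in electronic energy, moves the barrier, counted from the separated molecules, by 0.6 kcal/mol, which counts as about the same. In the second case, going from the gas phase to the SMD (solvation model based on density) continuum model of toluene at B3LYP-D3(BJ)/def2-SVP, in electronic energy, raises the barrier, counted from the separated molecules, by 1.6 kcal/mol. In the third case, going from the gas phase to a conductor-like polarizable continuum model of acetonitrile at B3LYP-D3(BJ)/def2-SVP, in electronic energy, raises the barrier, counted from the separated molecules, by 1.1 kcal/mol.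

Where does the step lead? The step has a reaction energy of -43.2 kcal/mol in electronic energy between the minima at the two ends of the path at ωB97M-V/def2-TZVP//B3LYP-D3(BJ)/def2-SVP in the gas phase. The path also has a reaction energy of -32.7 kcal/mol in electronic energy between the minima at the two ends of the path at B3LYP-D3(BJ)/def2-SVP in the gas phase.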